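I start with what is drawn. The diene is `Cl/[CH:1]=[CH:7]/[CH:9]=[CH2:3]`. C1 carries the chlorine. C3 is a plain methylene end. C7 and C9 sit between them. The other molecule is `O=C1C=C(F)C(=O)[CH:6]=[CH:8]1`, a six-membered ring with two carbonyl groups. C6 and C8 are joined by a double bond, and each of them stands next to one carbonyl carbon. The fluorine sits on the other double bond of that ring, which takes no part.

Now the product, `O=C1C=C(F)C(=O)[C@H:6]2[CH2:3][CH:9]=[CH:7][C@@H:1](Cl)[C@@H:8]12`. Two bonds form: C3-C6 forms and C1-C8 forms. C3-C9 drops to a single bond. C7-C1 drops to a single bond. C6-C8 drops to a single bond. C9-C7 rises to a double bond. C1 keeps its chlorine and is now bonded to C8. At the saddle point the reacting atoms form a ring of six atoms, and the approach is endo. The saddle point and the minima on both sides were optimised at B3LYP-D3(BJ)/def2-SVP; the other levels are single points on those structures.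

What do I want to know? How high is the barrier? By how much does that answer depend on the level that is asked? And what is the dispersion term worth here?

I need a convention before any energy: energies are given in electronic energy at B3LYP-D3(BJ)/def2-SVP in the gas phase, unless something else is named, and a barrier is counted from the separated molecules.

Shifts come before barriers. I take the dispersion term by itself: at B3LYP-D3(BJ)/def2-SVP, in electronic energy, the D3(BJ) dispersion term lowers the barrier, counted from the separated molecules, by 13.3 kcal/mol. Next I keep to the levels with the same functional name and take another basis set: set against B3LYP-D3(BJ)/def2-SVP, B3LYP/6-31G(d)//B3LYP-D3(BJ)/def2-SVP raises the barrier, counted from the separated molecules, by 13.7 kcal/mol, both in electronic energy in the gas phase (this shift includes the effect of dropping the dispersion correction). I move on to the next level: set against B3LYP-D3(BJ)/def2-SVP, M06-2X/6-311+G(d,p)//B3LYP-D3(BJ)/def2-SVP raises the barrier, counted from the separated molecules, by 3.5 kcal/mol, both in electronic energy in the gas phase. Then come the two remaining levels, the one with the geometry's own basis set to begin with: set against B3LYP-D3(BJ)/def2-SVP, PBE0-D3(BJ)/def2-SVP//B3LYP-D3(BJ)/def2-SVP lowers the barrier, counted from the separated molecules, by 2.3 kcal/mol, both in electronic energy in the gas phase. For its partner, set against B3LYP-D3(BJ)/def2-SVP, PBE0-D3(BJ)/def2-TZVP//B3LYP-D3(BJ)/def2-SVP raises the barrier, counted from the separated molecules, by 1.2 kcal/mol, both in electronic energy in the gas phase.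

Now the barriers themselves, level by level: keeping the structures of the saddle point and of the minima on both sides as B3LYP-D3(BJ)/def2-SVP gave them, the barrier in electronic energy above the separated molecules in the gas phase is 7.0 kcal/mol at B3LYP-D3(BJ)/def2-SVP, 20.7 kcal/mol at B3LYP/6-31G(d), 20.3 kcal/mol at B3LYP/def2-SVP, 10.5 kcal/mol at M06-2X/6-311+G(d,p), 4.7 kcal/mol at PBE0-D3(BJ)/def2-SVP and 8.2 kcal/mol at PBE0-D3(BJ)/def2-TZVP.

One question is left. How much energy is set free on the way to the product? At the geometry's own level the calculation gives a reaction energy of -44.0 kcal/mol in electronic energy between the separate, relaxed molecules of the two sides at B3LYP-D3(BJ)/def2-SVP in the gas phase. With the dispersion term left out I find a reaction energy of -32.5 kcal/mol in electronic energy between the separate, relaxed molecules of the two sides at B3LYP/def2-SVP//B3LYP-D3(BJ)/def2-SVP in the gas phase. The next single point yields a reaction energy of -30.2 kcal/mol in electronic energy between the separate, relaxed molecules of the two sides at B3LYP/6-31G(d)//B3LYP-D3(BJ)/def2-SVP in the gas phase. After that comes a reaction energy of -45.1 kcal/mol in electronic energy between the separate, relaxed molecules of the two sides at M06-2X/6-311+G(d,p)//B3LYP-D3(BJ)/def2-SVP in the gas phase. The fifth level returns a reaction energy of -53.8 kcal/mol in electronic energy between the separate, relaxed molecules of the two sides at PBE0-D3(BJ)/def2-SVP//B3LYP-D3(BJ)/def2-SVP in the gas phase. The sixth has a reaction energy of -45.1 kcal/mol in electronic energy between the separate, relaxed molecules of the two sides at PBE0-D3(BJ)/def2-TZVP//B3LYP-D3(BJ)/def2-SVP in the gas phase.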